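Exam question: for the step `CC(=O)[C:7](C)=[N+:3]=[N-:1].N#CC[N:4]=[CH2:6]>>CC(=O)[C@@:7]1(C)[N:3]=[N:1][N:4](CC#N)[CH2:6]1`, which bonds change, how far have they come at the transition state, and how high is the barrier?

The ring in which the bonds change has five atoms: C7, N3, N1, N4 and C6. The step drawn here, read from left to right, is a 1,3-dipolar cycloaddition of a diazo compound to an imine. Partner A is `CC(=O)[C:7](C)=[N+:3]=[N-:1]`, which bears N1, N3 and C7, and partner B is `[CH2:6]=[N:4]CC#N`, which bears N4 and C6. Two bonds form. C7-C6 joins the diazo carbon to the methylene end of the imine, and N1-N4 joins the terminal nitrogen of the diazo group to the imine nitrogen. C7-N3 drops to a single bond, and C6-N4 drops to a single bond. N3-N1 is drawn double on both sides. C7 carries a methyl group and an acetyl group, and N4 carries a cyanomethyl group. Which of the two new bonds has come further at the transition state? Which partner gives up charge? Where does the step end?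

The optimised transition state has C7-C6 at 2.04 Å and N1-N4 at 2.12 Å at the transition state, and its non-reacting carbonyl group on C7 is s-trans. The new bonds end up with C7-C6 at 1.55 Å at the product end of the path and N1-N4 at 1.38 Å. Here by bond order is meant the Wiberg bond order in the IAO basis, by charge the IAO charge. C7-C6 has covered 50% of the way to its product bond order at the transition state, and N1-N4 has covered 32% of the way to its product bond order. At the transition state, N1-N4 is less advanced than C7-C6: the bond order of N1-N4 at the transition state, 0.36, is smaller than that of C7-C6, 0.48. The three bonds of the old skeleton show a C7-N3 bond order of 1.14 at the transition state, a C6-N4 bond order of 1.47 and an N3-N1 bond order of 2.30.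

Where does this point lie between reactant and product? On average the two forming bonds stand at 41% of their change in bond order, and this is a central transition state. As for the course of the step, the path has a single stage.

Now the flow of charge. Energies are given in electronic energy at B3LYP-D3(BJ)/def2-SVP in the gas phase, unless something else is named, and a barrier is counted from the complex of the two partners. The frontier orbitals of the two molecules are separated by a gap of 5.5 eV from the HOMO of partner A to the LUMO of partner B and a gap of 5.7 eV from the HOMO of partner B to the LUMO of partner A. In the calculation, partner A has given up 0.17 e of charge at the transition state, and partner B has taken up 0.17 e of charge at the transition state.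

How high is the climb? The calculation gives a barrier of 22.5 kcal/mol in electronic energy above the complex of the two partners at B3LYP-D3(BJ)/def2-SVP in the gas phase. The step ends with a -10.7 kcal/mol reaction energy in electronic energy between the minima at the two ends of the path at B3LYP-D3(BJ)/def2-SVP in the gas phase.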